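Notes to myself on one step: `F[C:3]([CH:8]=[CH2:6])=[CH2:1].C/[N:9]=[CH:4]/C1OCCO1>>C[N:9]1[CH2:6][CH:8]=[C:3](F)[CH2:1][C@@H:4]1C1OCCO1`.

On seeing the structures the forecaster thought that the carbon-nitrogen double bond would be a weak partner for lack of any activating group. The step drawn here, read from left to right, is a hetero-Diels-Alder reaction of a diene with a heterodienophile. Partner A is `[CH2:6]=[CH:8][C:3](=[CH2:1])F`, which bears C1, C3, C6 and C8, and partner B is `C/[N:9]=[CH:4]/C1OCCO1`, which bears C4 and N9. Reading the drawing: C1 and C6 are the two ends of the diene, and C4 and N9 are the two ends of the carbon-nitrogen double bond. Two bonds form, C1-C4 and C6-N9, and the ring that closes has six atoms: N9, C6, C8, C3, C1 and C4. C3-C8 rises to a double bond, while C1-C3, C8-C6 and C4-N9 each drop to a single bond. The fluorine stays on C3, the dioxolane ring stays on C4 and the methyl group stays on N9.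

The forecaster reasoned that such a weak partner would need a barrier clearly above that of an activated case. It argued that the fluorine on C3 would make C1 the more nucleophilic end of the diene. It reasoned that C4 would be the electrophilic end of the double bond and that N9 would be its electron-rich end. The forecaster concluded that C1 and C4 should pair up as the leading contact, so C1-C4 should be the shorter forming bond and C6-N9 should trail it noticeably. The forecaster judged that the weak partner would put the transition state midway along the path. It expected a central position, with neither forming bond close to its final length.

Now the calculation. The setting, unless another is named: electronic energy, PBE0-D3(BJ)/def2-TZVP//B3LYP-D3(BJ)/def2-SVP, the gas phase, with a barrier measured from the separated molecules. The transition state computed for this step is the endo one; the exo one lies lower in energy.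

Frontier orbitals of the separated partners come first. The gap from the HOMO of partner B to the LUMO of partner A at B3LYP-D3(BJ)/def2-SVP, 5.5 eV, is smaller than the gap from the HOMO of partner A to the LUMO of partner B at B3LYP-D3(BJ)/def2-SVP, 6.2 eV.

Next, the cost of reaching the saddle point. Split by partner, the electronic distortion energy of partner B at B3LYP-D3(BJ)/def2-SVP in the gas phase, 11.9 kcal/mol, is smaller than that of partner A, 24.6 kcal/mol. The 24.6 kcal/mol of electronic energy to distort partner A, the 11.9 kcal/mol of electronic energy to distort partner B and the electronic interaction energy of -19.3 kcal/mol between them add up to the barrier of 17.2 kcal/mol in electronic energy above the separated molecules at B3LYP-D3(BJ)/def2-SVP in the gas phase.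

Then the continuum media. Going from the gas phase to a conductor-like polarizable continuum model of acetonitrile at B3LYP-D3(BJ)/def2-SVP, in electronic energy, raises the barrier, counted from the separated molecules, by 1.6 kcal/mol. Going from the gas phase to the SMD (solvation model based on density) continuum model of toluene at B3LYP-D3(BJ)/def2-SVP, in electronic energy, moves the barrier, counted from the separated molecules, by 0.3 kcal/mol: the two values count as about the same.

Now the height itself, method by method. Level after level on the same structures (the saddle point and the minima on both sides, from B3LYP-D3(BJ)/def2-SVP), the barrier in electronic energy above the separated molecules in the gas phase reads 17.2 kcal/mol at B3LYP-D3(BJ)/def2-SVP, 19.3 kcal/mol at M06-2X/6-31G(d), 20.8 kcal/mol at ωB97X-D/def2-SVP, 26.3 kcal/mol at ωB97X-D/def2-TZVP and 20.5 kcal/mol at PBE0-D3(BJ)/def2-TZVP. The blind forecast of 24.0 kcal/mol for the barrier in electronic energy above the separated molecules at PBE0-D3(BJ)/def2-TZVP//B3LYP-D3(BJ)/def2-SVP in the gas phase proved 3.5 kcal/mol too high.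

The whole step, from the relaxed molecules on one side to those on the other, comes with a reaction energy of -38.5 kcal/mol between the separate, relaxed molecules of the two sides, in electronic energy at PBE0-D3(BJ)/def2-TZVP//B3LYP-D3(BJ)/def2-SVP in the gas phase.

Then the forming bonds at the saddle point. The optimised structure has C1-C4 at 2.15 Å at the transition state. The forecast of 2.15 Å for C1-C4 proved exactly right, which counts as a hit. On the nitrogen end the same structure has C6-N9 at 2.14 Å. The forecast of 2.45 Å for C6-N9 proved 0.31 Å too long.

One convention to note: the bond orders are of Wiberg's kind, in the IAO basis, at B3LYP-D3(BJ)/def2-SVP. In those terms, the bond order of C1-C4 at the transition state, 0.40, and that of C6-N9, 0.37, are about the same. Among the carbon-carbon bonds of partner A, the saddle point shows C3-C8 with a bond order of 1.34 at the transition state, C1-C3 with a bond order of 1.41 and C8-C6 with a bond order of 1.50. The carbon-nitrogen bond of partner B shows C4-N9 with a bond order of 1.49. Counted as progress, C1-C4 stands at 41% of its change in bond order, and C6-N9 stands at 37% of its change in bond order. On average the two forming bonds stand at 39% of their change in bond order. On the position along the path, the blind forecast that the transition state would be central does not hold: the transition state is early.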